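The bonds that have to change are read from `CO[C:7]1=[C:2](OC)[C@H:3](OC(F)(F)F)[C:9]1=O>>CO[C:7](/[C:2](OC)=[CH:3]\OC(F)(F)F)=[C:9]=O`: C9-C3 breaks, C9-C7 rises to a double bond, C2-C3 rises to a double bond, and C7-C2 drops to a single bond. In the reactant the four carbons C7, C2, C3 and C9 form a four-membered ring; C7 and C2 each carry a methoxy group, C3 carries a hydrogen and a trifluoromethoxy group, and C9 carries the carbonyl oxygen. With C9-C3 gone, the ring is open: C9 stands doubly bonded to C7 and to its oxygen, and the trifluoromethoxy group stands on C3 of the C2-C3 double bond. The step drawn here, read from left to right, is an electrocyclic ring opening of a cyclobutenone to a vinylketene.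

The reactant, the saddle point and the product were optimised at B3LYP-D3(BJ)/def2-SVP, and every other level named here is a single point on those structures. How high is the barrier to this opening? What separates the two sides in energy? And how far do these two numbers differ from level to level?

Unless something else is named, an energy here is an electronic energy at B3LYP-D3(BJ)/def2-SVP in the gas phase, and a barrier is counted from the reactant at its lowest located minimum. For the opening of the ring the calculation gives a barrier in electronic energy above the reactant at its lowest located minimum at B3LYP-D3(BJ)/def2-SVP in the gas phase that comes to 34.4 kcal/mol. Between reactant and product it finds a 15.3 kcal/mol reaction energy in electronic energy between the separate, relaxed molecules of the two sides at B3LYP-D3(BJ)/def2-SVP in the gas phase.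

The next level keeps the functional and replaces the basis set, and there the step has a barrier in electronic energy above the reactant at its lowest located minimum at B3LYP-D3(BJ)/def2-TZVP//B3LYP-D3(BJ)/def2-SVP in the gas phase that comes to 33.0 kcal/mol. For the two sides this single point yields a 15.4 kcal/mol reaction energy in electronic energy between the separate, relaxed molecules of the two sides at B3LYP-D3(BJ)/def2-TZVP//B3LYP-D3(BJ)/def2-SVP in the gas phase. In electronic energy in the gas phase, the change from B3LYP-D3(BJ)/def2-SVP to B3LYP-D3(BJ)/def2-TZVP//B3LYP-D3(BJ)/def2-SVP lowers the barrier, counted from the reactant at its lowest located minimum, by 1.4 kcal/mol.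

Then comes a change of functional on the original basis set, with a barrier in electronic energy above the reactant at its lowest located minimum at PBE0-D3(BJ)/def2-SVP//B3LYP-D3(BJ)/def2-SVP in the gas phase that comes to 38.6 kcal/mol. Reactant and product are there separated by a 20.9 kcal/mol reaction energy in electronic energy between the separate, relaxed molecules of the two sides at PBE0-D3(BJ)/def2-SVP//B3LYP-D3(BJ)/def2-SVP in the gas phase. In electronic energy in the gas phase, the change from B3LYP-D3(BJ)/def2-SVP to PBE0-D3(BJ)/def2-SVP//B3LYP-D3(BJ)/def2-SVP raises the barrier, counted from the reactant at its lowest located minimum, by 4.3 kcal/mol.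

Two levels remain, each with a functional and a basis set of its own. One of them assigns the step a barrier in electronic energy above the reactant at its lowest located minimum at M06-2X/6-31G(d)//B3LYP-D3(BJ)/def2-SVP in the gas phase that comes to 38.4 kcal/mol. Its single point on the two sides yields a 17.1 kcal/mol reaction energy in electronic energy between the separate, relaxed molecules of the two sides at M06-2X/6-31G(d)//B3LYP-D3(BJ)/def2-SVP in the gas phase. In electronic energy in the gas phase, the change from B3LYP-D3(BJ)/def2-SVP to M06-2X/6-31G(d)//B3LYP-D3(BJ)/def2-SVP raises the barrier, counted from the reactant at its lowest located minimum, by 4.1 kcal/mol. The other assigns the step a barrier in electronic energy above the reactant at its lowest located minimum at ωB97X-D/6-311+G(d,p)//B3LYP-D3(BJ)/def2-SVP in the gas phase that comes to 39.3 kcal/mol. On the two sides it yields a 20.3 kcal/mol reaction energy in electronic energy between the separate, relaxed molecules of the two sides at ωB97X-D/6-311+G(d,p)//B3LYP-D3(BJ)/def2-SVP in the gas phase. In electronic energy in the gas phase, the change from B3LYP-D3(BJ)/def2-SVP to ωB97X-D/6-311+G(d,p)//B3LYP-D3(BJ)/def2-SVP raises the barrier, counted from the reactant at its lowest located minimum, by 4.9 kcal/mol.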